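`[H]/[N:8]=[CH:9]/O[CH2:10][C:5]#[CH:13]` is the starting structure of the first reaction, and `N[C:14](=[O:6])[CH2:15][CH:16]=[O:11]` is that of the second reaction. Each is one open-chain molecule drawn free of formal charges. The two share no molecule and no atom label.

Which groups does the first starting structure bear? At one end stands the nitrogen N8, which carries one hydrogen and is drawn with a double bond to C9. C9 carries a hydrogen of its own and a single bond to an oxygen. That oxygen links C9 to the methylene carbon C10, and one of the hydrogens on C10 is H10. C10 is bonded to C5, and C5 is joined to C13 by a triple bond. C13 closes the chain with a hydrogen.

Which groups does the second starting structure bear? An amino group sits on C14, and C14 is drawn with a double bond to O6: an amide group. C14 is bonded to the methylene carbon C15, and C15 to C16. C16 carries the hydrogen H16 and a double bond to O11: an aldehyde group. Two carbonyl groups thus stand on either side of one methylene carbon.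

What changes in the first reaction? `[H]/[N:8]=[CH:9]/O[CH2:10][C:5]#[CH:13]>>[O+](=[CH:9][NH2:8])[CH-:10][C:5]#[CH:13]` is the whole of it as drawn. H10 moves from carbon to nitrogen: C10-H10 breaks and N8-H10 forms. One bond breaks and one forms. N8-C9 drops to a single bond. N8 ends as an amino nitrogen with two hydrogens. The oxygen is drawn in the product with a double bond to C9 and a positive formal charge, and C10, now with one hydrogen, is drawn with a negative formal charge. The bond between C5 and C13 is drawn triple on both sides, and the chain is still one molecule.

What changes in the second reaction? `N[C:14](=[O:6])[CH2:15][CH:16]=[O:11]>>[O+:11]#[C-:16].N[C:14]([OH:6])=[CH2:15]` shows it as drawn. H16 leaves C16 for O6: C16-H16 breaks and O6-H16 forms. C15-C16 breaks as well, and with it the chain comes apart. One bond forms and two break. C14-O6 drops to a single bond, and C14-C15 rises to a double bond. C16-O11 is drawn double at the start and triple at the end.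

What is there at the end of the second reaction that was absent at the start? Carbon monoxide, made of C16 and O11, and a second molecule in which C14 bears the amino group, a hydroxyl group made of O6 and the former H16, and a double bond to the terminal methylene C15. At the transition state five of the six named atoms form a ring, and a bond that changes lies outside it.

Where are the two alike, read off the drawings? In each a hydrogen leaves a carbon and arrives at a heteroatom that was drawn with a double bond to carbon, and that double bond is drawn single at the end. Both product sides are drawn with a positive oxygen bonded to a negative carbon: within the chain in the first reaction, in carbon monoxide in the second reaction.

Where do they part? The hydrogen goes to nitrogen in the first reaction and to oxygen in the second reaction. A triple bond between carbons is present only in the first reaction, carbonyl groups only in the second reaction. The drawings differ in much else besides. In the counting of molecules, the second reaction turns one molecule into two, the first reaction one into one; in both a hydrogen is among the atoms whose bonds form or break.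

From where is a barrier counted, and with which terms?

Each barrier is counted from the minimum at the reactant end of the path; all stand at ωB97M-V/def2-TZVP on geometries from B3LYP-D3(BJ)/def2-SVP in the gas phase. The frequencies at B3LYP-D3(BJ)/def2-SVP give the zero-point and thermal terms; the temperature is 298.15 K.

How high is each barrier in the five kinds of energy?

The barrier of the first reaction, kind by kind, in kcal/mol: 45.7 (electronic energy), 43.2 (with zero-point energy), 42.9 (enthalpy), 43.7 (free energy, harmonic, 1 atm), 43.5 (free energy, low modes after Grimme, 1 M). From electronic energy to free energy, the second reaction's barrier in kcal/mol reads 47.0, 43.2 (zero-point energy added), 43.1 (enthalpy), 43.8 (free energy, harmonic, 1 atm), 43.5 (free energy, low modes after Grimme, 1 M).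

What does zero-point energy do to each? In the calculation, adding zero-point energy moves the second reaction's barrier by -3.8 kcal/mol and the first reaction's by -2.5 kcal/mol: the second reaction's step is the lower by 1.3 kcal/mol.

And the step from enthalpy to free energy? By the computed frequencies, going from enthalpy to free energy (harmonic, 1 atm) moves the first reaction's barrier by +0.8 kcal/mol and the second's by +0.7 kcal/mol: about the same step in both.

Where does each zero-point step stand among other computed reactions of its kind? The first reaction's zero-point step, -2.5 kcal/mol, lies between the first and the last tenth of the 5,363 computed reactions in which one molecule stays one: median -2.2 kcal/mol, first and last tenth -3.9 kcal/mol and -0.9 kcal/mol. -3.8 kcal/mol is the second reaction's zero-point step; the 1,588 computed reactions in which one molecule ends as more have a median of -4.2 kcal/mol, with the first tenth at -6.1 kcal/mol and the last at -2.3 kcal/mol: it lies between the two tenths.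

What does the change of standard state do?

A move of the standard state from 1 atm to 1 M changes neither free-energy barrier: one species goes in and one saddle point comes out in each reaction.

How do the two barriers stand to each other at the two ends of the sequence? The calculation finds that the second reaction's barrier is the higher by 1.3 kcal/mol in electronic energy; in free energy (low modes after Grimme, 1 M) nothing is left of the gap: the two are equal.

How common is this order of the two zero-point steps among such pairs? Counted over computed pairs, the zero-point step is the lower for the reaction whose molecule ends as more, as in 73 of 100 pairs of this kind.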